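`F[C:3](=[CH:1]/[CH3:5])/[CH:7]=[CH:9]/F`

In the reactant, C5 is a methyl group on C1, C3 carries one fluorine, and C9 at the other end of the chain carries the second. C1 is double-bonded to C3 and C7 to C9, and C3-C7 joins the two double bonds. The step is drawn as `F[C:3](=[CH:1]/[CH3:5])/[CH:7]=[CH:9]/F>>F/[C:3]([CH:1]=[CH2:5])=[CH:7]/[CH2:9]F`. H5 leaves C5 and lands on C9, so the H5-C5 bond breaks and the H5-C9 bond forms. C5-C1 and C3-C7 each rise to a double bond, while C1-C3 and C7-C9 each drop to a single bond. C5 ends as a methylene end, and C9 ends as a saturated carbon bearing fluorine and the former H5.

As drawn, from left to right, this step is a [1,5]-sigmatropic hydrogen shift.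

The forecaster reasoned that the diene would have to reach a planar arrangement less stable than its best one. It thought that this cost would be one part of the barrier. The forecaster expected the remaining cost to come from bending H5 over to C9 as the carbon framework gave up double-bond character. The forecaster argued that the fluorine on C9 would make that end a less willing acceptor of hydrogen. It reasoned that the fluorine on C3 would be largely a spectator. The forecaster concluded that neither fluorine would lower the barrier.

Losing the trisubstituted double bond for a monosubstituted terminal one should cost stability. Moving fluorine from a vinylic carbon to a saturated one should cost stability too. The forecaster concluded that the product would lie above the reactant.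

The setting, unless another is named: electronic energy, ωB97M-V/def2-TZVP//B3LYP-D3(BJ)/def2-SVP, the gas phase, with a barrier measured from the reactant at its lowest located minimum. In the calculation the saddle point stands at a barrier of 40.2 kcal/mol at ωB97M-V/def2-TZVP//B3LYP-D3(BJ)/def2-SVP in the gas phase, in electronic energy, above the reactant at its lowest located minimum. The blind forecast of 39.0 kcal/mol for the barrier in electronic energy above the reactant at its lowest located minimum at ωB97M-V/def2-TZVP//B3LYP-D3(BJ)/def2-SVP in the gas phase was 1.2 kcal/mol too low, which counts as a hit.

Zero-point energy comes next, with a barrier of 37.5 kcal/mol at ωB97M-V/def2-TZVP//B3LYP-D3(BJ)/def2-SVP in the gas phase, in electronic energy with zero-point energy, above the reactant at its lowest located minimum. Enthalpy then gives a barrier of 36.7 kcal/mol at ωB97M-V/def2-TZVP//B3LYP-D3(BJ)/def2-SVP in the gas phase, in enthalpy, above the reactant at its lowest located minimum. Free energy enters with a barrier of 38.6 kcal/mol at ωB97M-V/def2-TZVP//B3LYP-D3(BJ)/def2-SVP in the gas phase, in free energy (harmonic, 1 atm), above the reactant at its lowest located minimum. Treating the low modes after Grimme gives a barrier of 38.5 kcal/mol at ωB97M-V/def2-TZVP//B3LYP-D3(BJ)/def2-SVP in the gas phase, in free energy (low modes after Grimme, 1 atm), above the reactant at its lowest located minimum. A standard state is the fixed pressure, or the fixed concentration of a dissolved substance, at which a free energy is quoted. Moved to a concentration reference, the two free energies stand at a barrier of 38.6 kcal/mol at ωB97M-V/def2-TZVP//B3LYP-D3(BJ)/def2-SVP in the gas phase, in free energy (harmonic, 1 M), above the reactant at its lowest located minimum and a barrier of 38.5 kcal/mol at ωB97M-V/def2-TZVP//B3LYP-D3(BJ)/def2-SVP in the gas phase, in free energy (low modes after Grimme, 1 M), above the reactant at its lowest located minimum.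

The step ends on a reaction energy of 2.7 kcal/mol at ωB97M-V/def2-TZVP//B3LYP-D3(BJ)/def2-SVP in the gas phase, in electronic energy, between the minima at the two ends of the path. Next comes a reaction energy of 4.3 kcal/mol at B3LYP-D3(BJ)/def2-SVP in the gas phase, in electronic energy, between the minima at the two ends of the path. The calculation also has a reaction energy of 4.1 kcal/mol at ωB97M-V/def2-TZVP//B3LYP-D3(BJ)/def2-SVP in the gas phase, in electronic energy, between the reactant and the product, each at its lowest located minimum. The blind forecast of 4.0 kcal/mol for the reaction energy in electronic energy between the reactant and the product, each at its lowest located minimum at ωB97M-V/def2-TZVP//B3LYP-D3(BJ)/def2-SVP in the gas phase was 0.1 kcal/mol too low, which counts as a hit.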